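A methyl group and an amino nitrogen flank the bond that joins a benzene ring to a pyrazole ring in this molecule: `Cc1c(-c2ccc3nccnc3c2)[c:5]([NH:7]c2ccccc2C(=O)O)[n:8](-[c:3]2[cH:2]ccc[c:4]2[CH3:9])[n:1]1`. The pyrazole carbon beside C5 carries a quinoxaline ring through its benzene part, and the following carbon, bonded to N1, carries a methyl group of its own. The amino nitrogen N7 leads to a benzene ring with a carboxylic acid group on the neighbouring carbon. H2 sits on C2, and H9 belongs to the methyl group on C4. Around N8-C3, C4 bears a methyl group, C2 bears a hydrogen, C5 bears a nitrogen substituent and N1 is bare. The calculation used OrbMol v2, a neural network potential. The drawing leaves several matters open. How far do the rings stand from a common plane at each point of the motion? Which atoms pass which on the way through? Which edge brings its atoms into the tightest contact, N7 with H2 or N1 with H9? Does the bond N8-C3 change in length, and does the angle at C3 open? What does the passage cost in electronic energy and in free energy, and does either minimum lie below the other? The motion is a biaryl-type turn through the plane. At the saddle point C5 faces C2 and N1 faces C4. A second flat form, C5 beside C4, was left out. The twist of one ring against the other is about 60° before the turn, 1° at the saddle point and about 60° after the turn. At the saddle point the dihedral angle C5-N8-C3-C4 comes to 180°. N8-C3 moves from 1.43 Å through 1.44 Å at the saddle point to 1.42 Å. The angle N8-C3-C4 is 120° before the turn, 122° at the saddle point and 119° after the turn. On the edge where C5 faces C2, the closest contact at the saddle point is N7···H2 at 2.14 Å. At the saddle point, where N1 meets C4, N1···H9 is down to 2.50 Å. Gas-phase electronic energy is meant, and barriers count from the start, save where noted. The turn requires a climb of 7.5 kcal/mol in electronic energy to the saddle point and 9.3 kcal/mol in free energy of activation (Grimme, 298 K). Only one starting conformer was followed. The two minima lie 0.1 kcal/mol apart in electronic energy, too little to call one the lower. The free energy of the step comes to 0.1 kcal/mol. The potential imitates ωB97M-V/def2-TZVPD.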